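`[Pd+:1](<-[P:4](C)(c1ccccc1)C)([c:5]1c(C)nc2n(cc(c(=O)c2c1)-c1[nH]nc(/N=C/c2ccc(cc2)F)n1)CC)<-[OH:2][B-:6](O)(O)[c:3]1ccc(F)cc1`

Next to the metal you find a phosphine held through P4, a naphthyridinone ring held through C5, and a boronate held through its hydroxyl oxygen O2. Here is the step: `[Pd+:1](<-[P:4](C)(c1ccccc1)C)([c:5]1c(C)nc2n(cc(c(=O)c2c1)-c1[nH]nc(/N=C/c2ccc(cc2)F)n1)CC)<-[OH:2][B-:6](O)(O)[c:3]1ccc(F)cc1>>[Pd:1]([c:3]1ccc(cc1)F)([c:5]1c(C)nc2c(c(=O)c(cn2CC)-c2nc(/N=C/c3ccc(cc3)F)n[nH]2)c1)(<-[OH:2][B:6](O)O)<-[P:4](C)(c1ccccc1)C`. P4 belongs to dimethylphenylphosphine. What does boron carry? It carries a fluorophenyl ring through C3, along with O2 and its other hydroxyl groups. C3 already touches Pd1 at the start, though the drawing shows no bond between the two. The step is an aryl transfer from boron to palladium (a transmetalation). What moves? C3 leaves B6 for Pd1. OrbMol v2 (a neural network potential) supplied geometries and energies.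

The forecaster saw C3 already leaning on palladium opposite P4, with O2 tethering the boronate opposite C5, and judged the ring of palladium, oxygen, boron and carbon to be pre-organised, with no ligand having to leave. The electron-rich borate carbon looked like a good nucleophile towards the cationic metal, which argued for a low barrier, and the fluorine was thought to weaken its donor strength only a little. Ring tension and the strong donor P4 facing the incoming carbon were taken to keep the barrier from vanishing. The full metal to aryl bond and the removal of charge separation seemed strongly downhill in the gas phase. Part of that gain was expected to be given back, as neutral boric acid is a weak donor through O2 opposite C5. At the transition state the forecaster pictured the forming bond as only a little beyond its final length, and the breaking bond as clearly stretched.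

Only this step of the coupling was computed, starting from the bound boronate. How is the metal arranged on the way over? At the saddle point C3 stands opposite P4, and O2 opposite C5. How far has the aryl ring travelled? At the transition state Pd1-C3 reads 2.15 Å; it is 2.30 Å at the start and 2.04 Å at the end. The forecast of 2.20 Å for the forming bond at the transition state proved 0.05 Å too long. And on the boron side? At the start C3-B6 is 1.66 Å, at the transition state 2.01 Å. The guess for the breaking bond at the saddle point, 1.85 Å, was 0.16 Å too short. The potential approximates ωB97M-V in def2-TZVPD. Now look at the tether: B6-O2 measures 1.47 Å at the saddle, against 1.56 Å at the start and 1.40 Å at the end. Pd1-O2 is 2.12 Å at the start and 2.15 Å in the transition structure. Pd1-C5 keeps the value 1.98 Å from start to end. At the saddle point the angle C5-Pd1-O2 comes to 173°; it is 175° at the start and 175° at the end. The angle C3-Pd1-O2 is 71° at the start, 81° at the transition state and 89° at the end.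

What does the passage cost? Counting starts at the starting form, with gas-phase electronic energy. The step takes a climb of 12.4 kcal/mol to the saddle point. A single starting conformer lies behind the barrier. The guess for the barrier, 9.0 kcal/mol, came out 3.4 kcal/mol too low. The step ends 1.3 kcal/mol below its start. The profile also holds a return barrier of 13.7 kcal/mol. For the end minus the start the guess stood at -18.0 kcal/mol, 16.7 kcal/mol too low.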